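`CC(=O)[N-:8][N+:6](C)=[CH2:2].COC[C:9]#[CH:7]`

Read from the structures, an acetyl group sits on N8 and a methyl group on N6 of the one molecule, and a methoxymethyl group sits on C9 of the other: `CC(=O)[N-:8][N+:6](C)=[CH2:2].COC[C:9]#[CH:7]>>COC[C:9]1=[CH:7][CH2:2][N:6](C)[N:8]1C(C)=O`. The step drawn here, read from left to right, is a 1,3-dipolar cycloaddition of an azomethine imine to an alkyne. In the azomethine imine `[CH2:2]=[N+:6](C)[N-:8]C(C)=O`, the atoms C2, N6 and N8 are bonded in a chain. C2 is a methylene end joined by a double bond to N6, which carries the formal positive charge, and N8, singly bonded to N6, carries the formal negative charge. The alkyne `[CH:7]#[C:9]COC` holds C7-C9 as a triple bond, with one hydrogen on C7. Two bonds form: C2-C7 joins the methylene end to the hydrogen-bearing alkyne carbon, and N8-C9 joins the negatively charged nitrogen to the substituted alkyne carbon. C2-N6 drops to a single bond, and N6 and N8 are formally neutral in the product. The product `COC[C:9]1=[CH:7][CH2:2][N:6](C)[N:8]1C(C)=O` is a five-membered ring that contains, in order, C2, C7, C9, N8 and N6, with C7-C9 as its double bond. Each barrier stands above the separated molecules; a solvent model enters by single points alone, on the geometries optimised in the gas phase; every barrier here is an electronic energy at B3LYP-D3(BJ)/def2-SVP. From a conductor-like polarizable continuum model of acetonitrile to the SMD (solvation model based on density) continuum model of acetonitrile this step's barrier goes from 8.7 kcal/mol to 8.0 kcal/mol; that makes a shift of -0.7 kcal/mol. Taking the 207 counted steps of the class together, the shift of the barrier has -0.7 kcal/mol as its median and -1.3 kcal/mol to -0.3 kcal/mol as the span of eight in ten; this step belongs to those counted and lies within that span. Where a further step of this class comes in, its barrier in the conductor-like model of acetonitrile less 0.7 kcal/mol stands for the one in the SMD model of acetonitrile; the margin on that is 0.6 kcal/mol, the farthest that the span runs from its median; the margin tells how well the one model's barrier can stand in for the other's, nothing on either model's accuracy; the margin of this class is larger than half of its median shift (0.6 kcal/mol against 0.7 kcal/mol): in eight of ten counted steps the barrier shifts the same way, by -1.3 kcal/mol at one end and -0.3 kcal/mol at the other. For the step at hand, 8.7 kcal/mol less 0.7 kcal/mol gives 8.0 kcal/mol, the very value computed in the SMD model of acetonitrile, to the tenth; without the 0.7 kcal/mol of the rule the gap is 0.7 kcal/mol.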